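The bonds to be made and broken can all be read from the labels of `C[C:2](N)([CH:9]=O)[C:3](C)(N)[CH3:7]>>C/[C:2](N)=[C:3](\C)N.O=[CH:9][CH3:7]`. In this step a carbon-carbon bond forms, two carbon-carbon bonds break and a carbon-carbon single bond becomes a double bond; the steps of its class, steps that start from one molecule, taken from two public data sets and computed anew, all share this pattern of bonds between the same elements. For the class it counts which bonds change and which of them share an atom, nothing else in the molecule; no member has more than 10 non-hydrogen atoms.

The bond to make is C7-C9; the bonds to break are C2-C9 and C3-C7. The starting material is a saturated diamino aldehyde, one molecule with nine non-hydrogen atoms. Its backbone is the chain C9, C2, C3, C7. C2 carries a methyl group, an amino group and the formyl carbon C9, and it is bonded to C3. C3 carries an amino group and two methyl groups, and the carbon of one of these methyl groups is C7. Neither C2 nor C3 bears a hydrogen. C9 bears one hydrogen and a double bond to oxygen. C7 bears three hydrogens, and C3 is its one bonding partner among the heavy atoms. At the saddle point the reacting atoms C2, C3, C7 and C9 form a ring of four atoms. The step gives two molecules. One is an enediamine: C2-C3 rises to a double bond, and C2 and C3 each now bear one methyl group and one amino group. The other is acetaldehyde, in which the new C7-C9 bond joins a methyl carbon to the carbonyl carbon.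

One level throughout, B3LYP-D3(BJ)/def2-SVP, gas phase, geometries and harmonic frequencies included; in this class one molecule passes through the saddle point; each barrier is taken from the minimum at the reactant end of the path. At absolute zero the vibrations still hold energy, the zero-point energy; its change up to the saddle point corrects the electronic barrier. This step has an electronic barrier of 55.5 kcal/mol; with zero-point energy it stands at 53.2 kcal/mol: a correction of -2.3 kcal/mol. 406 steps counted for the class: a median correction of -2.8 kcal/mol, four in five between -3.8 kcal/mol and -2.0 kcal/mol; this step's correction lies inside that range. A margin of 1.0 kcal/mol around the electronic barrier less 2.8 kcal/mol took in at least four in five of these steps: keep it for a further step. Tried on this step: 55.5 kcal/mol with 2.8 kcal/mol taken off comes to 52.7 kcal/mol; the calculation gives 53.2 kcal/mol: 0.5 kcal/mol off, inside the margin.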